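The cyanomethyl member, `C[C@H:6]([C:8](CC#N)=[O:2])[Si:7](C)(C)C>>C/[CH:6]=[C:8](\CC#N)[O:2][Si:7](C)(C)C`, and the methoxymethyl member, `COC[C:8](=[O:2])[C@H:6](C)[Si:7](C)(C)C>>COC/[C:8]([O:2][Si:7](C)(C)C)=[CH:6]\C`.

Taken from left to right as drawn, each of the two reactions is a 1,3-shift of a silyl group from carbon to oxygen.

The single change between the two reactions is the group on C8: a cyanomethyl group in the cyanomethyl member and a methoxymethyl group in the methoxymethyl member. Each left-hand side is a ketone with a trimethylsilyl group on the carbon next to the carbonyl: C8 is the carbonyl carbon, O2 is the carbonyl oxygen, and C6 bears Si7, the silicon of the trimethylsilyl group. Each right-hand side is a silyl enol ether built from those atoms, with the trimethylsilyl group on oxygen. In both reactions, Si7-O2 forms and Si7-C6 breaks. C6-C8 rises to a double bond and C8-O2 drops to a single bond. On both sides of each reaction, the changed group is attached directly to C8, an atom whose bonds change. Its methylene carbon is the atom next to C8, and the cyano group or the methoxy group lies one bond beyond that methylene carbon.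

The level B3LYP-D3(BJ)/def2-SVP and the gas phase are common to the four reaction energies; one definition serves both members: right-hand side less left-hand side, taken between the reactant and the product, each at its lowest located minimum; reaction energies are ranked with their signs, the more negative being the lower, and not ranked at 1.0 kcal/mol or less apart; reactants and products keep the structures optimised at B3LYP-D3(BJ)/def2-SVP, where their harmonic frequencies are computed as well; free energy is meant at 298.15 K, with each molecule as an ideal gas at 1 atm.

The cyanomethyl member's reaction energy in electronic energy amounts to -9.4 kcal/mol, the methoxymethyl member's to -9.1 kcal/mol; neither is named as the lower, since 0.3 kcal/mol is too close to call.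

The reaction energies in free energy are -10.6 kcal/mol (the cyanomethyl member) and -9.0 kcal/mol (the methoxymethyl member); the cyanomethyl member's reaction energy is the lower of the two, by 1.6 kcal/mol.

The difference, the methoxymethyl member's reaction energy less the cyanomethyl member's, is what a formal exchange would cost or give: the methoxymethyl member's reaction forwards together with the cyanomethyl member's backwards.

From electronic energy to free energy, -1.2 kcal/mol is the shift of the cyanomethyl member's reaction energy and +0.1 kcal/mol that of the methoxymethyl member's; the difference reads +0.3 kcal/mol in electronic energy and +1.6 kcal/mol in free energy and so changes by 1.3 kcal/mol.

Within the class (196 counted pairs from 185 reactions), the median shift of a reaction energy is 0.5 kcal/mol in size, the median change of a difference 0.6 kcal/mol; eight in ten differences change by 1.2 kcal/mol or less; of 145 pairs with a lower member in electronic energy, that member is still the lower in free energy in 136, the other one in none, and the call is too close in 9; the pairs counted for the class include this pair.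

If a further pair from the class is to be judged, carry the difference in electronic energy over unchanged; eight times out of ten the difference in free energy lies within 1.2 kcal/mol of that; the lower member stays the lower in 136 of 145 pairs that can be ranked; for a single reaction energy the median shift, 0.5 kcal/mol, is not above the 0.6 kcal/mol by which a difference changes; what is measured is the change of the kind of energy, not the error of the harmonic treatment.

This pair's own difference changes by 1.3 kcal/mol between the two settings, outside the rule's 1.2 kcal/mol; the call is too close in electronic energy; in free energy the lower reaction energy belongs to the cyanomethyl member.

How often such an estimate holds was counted on some computed cases of the class; for further cases it may hold less often.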